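`[CH:4]#[N+:8][CH2-:3].COC[C:1]#[CH:9]>>COC[C:1]1=[CH:9][CH2:3][N:8]=[CH:4]1`

`[CH:4]#[N+:8][CH2-:3].COc1ccc([C:1]#[CH:9])cc1>>COc1ccc([C:1]2=[CH:9][CH2:3][N:8]=[CH:4]2)cc1`

Read from left to right, both reactions drawn here are of one class: each is a 1,3-dipolar cycloaddition of a nitrile ylide to an alkyne.

What stays the same in the methoxymethyl member and the 4-methoxyphenyl member is the nitrile ylide and the way the two partners join. The ylide is a chain of three atoms: C4, a terminal carbon with one hydrogen, is triple-bonded to N8, which carries the formal positive charge, and N8 is bonded to the methylene carbon C3, which carries the formal negative charge. Its partner in each member is a terminal alkyne, with C9 as the end that bears hydrogen and C1 as the substituted carbon. Two bonds form, C4-C1 and C3-C9, and no bond breaks. C1-C9 is drawn as a triple bond in the alkyne and as a double bond in the product. The one group that is changed sits on C1, an alkyne carbon that receives a new bond. In the methoxymethyl member, C1 carries a methylene carbon bonded to the oxygen of a methoxy group. In the 4-methoxyphenyl member, C1 carries a benzene ring directly, with a methoxy group para to the bond to C1. Each product is a five-membered ring of four carbons and one nitrogen, with C3 as its methylene carbon, one carbon-carbon double bond and one carbon-nitrogen double bond.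

Both members' barriers are counted from the separated molecules; the kind of energy and the level stay the same throughout: electronic energy, at B3LYP-D3(BJ)/def2-SVP; one set of geometries, from the gas phase, serves both media; at 1.0 kcal/mol or less a gap counts as too close to call. In the gas phase the calculation gives 4.7 kcal/mol for the methoxymethyl member and 8.0 kcal/mol for the 4-methoxyphenyl member, a gap of 3.3 kcal/mol with the methoxymethyl member as the lower. In a conductor-like polarizable continuum model of acetonitrile the barrier is 6.6 kcal/mol for the methoxymethyl member and 9.8 kcal/mol for the 4-methoxyphenyl member, a gap of 3.2 kcal/mol with the methoxymethyl member as the lower. Between the gas phase and the conductor-like model of acetonitrile the two barriers move by +1.9 kcal/mol (the methoxymethyl member) and +1.8 kcal/mol (the 4-methoxyphenyl member); the gap, the 4-methoxyphenyl member's barrier less the methoxymethyl member's, goes from +3.3 kcal/mol to +3.2 kcal/mol: a move of 0.1 kcal/mol. Among 242 counted pairs that 245 reactions of the class form, 1.8 kcal/mol is the median size of a barrier's move and 0.4 kcal/mol that of a gap's; eight of ten gaps move by 0.8 kcal/mol or less; 167 of the pairs have a gap that is called in the gas phase: in the conductor-like model of acetonitrile the order is kept in 154 of these, turned round in none and too close to call in 13; this pair is among those counted. For a further pair of this class, the estimate of the gap in the conductor-like model of acetonitrile is the gap in the gas phase, to within 0.8 kcal/mol in eight cases of ten; a barrier by itself moves by 1.8 kcal/mol in the median, at least twice as far as a gap (0.4 kcal/mol); the 0.8 kcal/mol comes from the spread of the gaps' moves and says nothing of the error of the continuum model. The gap of this pair moves by 0.1 kcal/mol, which lies within the 0.8 kcal/mol that covers eight cases of ten; the pair's order holds: the methoxymethyl member has the lower barrier in the gas phase and in the conductor-like model of acetonitrile.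

How often such an estimate holds was counted on some computed cases of the class; for further cases it may hold less often.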